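`Clc1cccc(CC[S@@H+:5][SiH2-:1])c1`

At the top of this barrier, where does H5 stand between S5 and Si1? Here is the step on the board: `Clc1cccc(CC[S@@H+:5][SiH2-:1])c1>>Clc1cccc(CC[S:5][SiH3:1])c1`. As drawn, from left to right, this step is a shift of a hydrogen from sulfur to silicon in the Lewis adduct of a silylene with a single thiol molecule, the second half of the insertion into the S-H bond, computed in the gas phase.

Let us read the drawing. On the left, S5 carries a formal positive charge and Si1 a formal negative one. S5 is bonded to Si1, to H5 and to the methylene end of a two-carbon chain. That chain leads to a benzene ring with chlorine in the meta position. Si1 bears two hydrogens of its own. On the right the formal charges are gone, Si1 bears three hydrogens, and S5 has two neighbours. Si1-H5 forms and S5-H5 breaks, while Si1-S5 is drawn single on both sides.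

How long are the two changing bonds at the saddle point, and which has come further? Let us hold the two ends beside each other: S5-H5 measuring 1.36 Å at the reactant end of the path and Si1-H5 measuring 1.49 Å at the product end of the path. The optimised structure between them, with a single imaginary frequency of 921i cm-1, has Si1-H5 at 1.64 Å and S5-H5 at 1.66 Å at the transition state. The charges are IAO charges and the bond orders are of Wiberg's kind, in the IAO basis, at B3LYP-D3(BJ)/def2-SVP. In the calculation, Si1-H5 stands at 61% of its change in bond order at the transition state, and S5-H5 stands at 61% of its change in bond order. At the transition state, S5-H5 and Si1-H5 are about equally far along.

What of the bond drawn single throughout? We find a bond order of 0.77 for Si1-S5 at the transition state.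

Where does this place the saddle point between the two ends? The saddle point is late, and the path runs in one stage.

The drawing also puts formal charges on the two heavy atoms, so where does charge go on the way up? We start from Si1 with a charge of -0.05 e at the reactant end of the path and S5 with a charge of 0.21 e. The next pair is Si1 with a charge of 0.20 e at the transition state and S5 with a charge of -0.06 e.

How high is the climb? Here the level is ωB97M-V/def2-TZVP//B3LYP-D3(BJ)/def2-SVP in the gas phase, energies are told in electronic energy and a barrier is measured from the minimum at the reactant end of the path, save where something else is named. The calculation gives a barrier of 20.4 kcal/mol in electronic energy above the minimum at the reactant end of the path at ωB97M-V/def2-TZVP//B3LYP-D3(BJ)/def2-SVP in the gas phase. And where does the step end? Our path closes with a reaction energy of -45.3 kcal/mol in electronic energy between the minima at the two ends of the path at ωB97M-V/def2-TZVP//B3LYP-D3(BJ)/def2-SVP in the gas phase.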